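I read the drawings before anything else. The two reactants are `C[C:2](=O)[OH:4]` and `N[C:3](O)=[CH2:7]`. C2 is a carbonyl carbon. It bears a methyl group, a doubly bonded oxygen and the hydroxyl oxygen O4. C3 is one end of a carbon-carbon double bond, and it bears an amino group and a hydroxyl group. C7 is the other end, a plain methylene.

Now the product, `C[C:2](=O)[C:3](N)(O)[CH2:7][OH:4]`. I set it beside the reactants and list what differs. C2-C3 forms. O4-C7 forms. C2-O4 breaks. C3-C7 drops to a single bond. The carbonyl oxygen stays on C2, and the proton stays on O4. The four reacting atoms are C2, C3, C7 and O4, so at the saddle point they close a ring of four.

What would I guess from the drawings alone? I borrow a blind forecast here. The forecaster reasoned that a four-centre exchange of this kind should be poorly allowed electronically. It reasoned that the amino and hydroxyl groups on C3 would push electron density toward C7. The forecaster pictured C2 as the electrophilic atom of the acid and O4 as a nucleophilic leaving group. The forecaster argued that each new bond would then pair two ends of like character, so that neither should enjoy a good donor-acceptor match. From that mismatch it expected a high barrier. On geometry, the forecaster thought that O4 would still be held by C2 while C3 begins to bond. It therefore expected the new carbon-carbon bond to be the more advanced of the two forming bonds.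

Now I look at the saddle point itself. The calculation gives C2-C3 at 1.88 Å and O4-C7 at 1.98 Å and C2-O4 at 1.63 Å at the transition state. On the carbon-carbon distance, the forecast of 2.05 Å for C2-C3 came out 0.17 Å too long. On the oxygen-carbon distance, the forecast of 2.10 Å for O4-C7 came out 0.12 Å too long, which counts as a hit. The hydroxyl oxygen sits between two carbons, and C2-O4 at the transition state, 1.63 Å, is shorter than O4-C7, 1.98 Å.

Lengths are one gauge. I also want each bond's share of its change. A convention before that: bond orders are Wiberg bond orders in the IAO basis and charges are IAO charges, at B3LYP-D3(BJ)/def2-SVP on the data set's geometries. For the two forming bonds, C2-C3 has made 55% of its change in bond order at the transition state, and O4-C7 has made 37% of its change in bond order. For the breaking bond, C2-O4 has made 41% of its change in bond order. On the two forming bonds against each other: the blind forecast that C2-C3 would be further along than O4-C7 at the transition state holds: at the transition state, C2-C3 is further along than O4-C7. On the two bonds that O4 holds: at the transition state, C2-O4 and O4-C7 are about equally far along. The old double bond is the fourth side of the ring, and the calculation gives it a C3-C7 bond order of 1.25 at the transition state.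

Where does charge sit in the ring? The calculation shows C2 with a charge of 0.45 e and O4 with a charge of -0.54 e. On the alkene carbons it shows C3 with a charge of 0.21 e and C7 with a charge of -0.07 e.

Which side does the saddle point look like? Over the ring, on average the three forming and breaking bonds stand at 44% of their change in bond order, and the transition state is central.

Only now the energies. The convention: the level is B3LYP-D3/TZVP in the gas phase and the energies are given in electronic energy, unless something else is named; a barrier is counted from the separate reactants, each as the data set optimised it on its own. The energies are the RGD1 data set's own, at B3LYP-D3/TZVP; the set assigned the saddle point to this reaction with a trained classifier and reports no path followed from it at a DFT level; bond orders and charges are ours, at B3LYP-D3(BJ)/def2-SVP on the data set's geometries. How high is the climb? The calculation gives a barrier of 57.6 kcal/mol in electronic energy at B3LYP-D3/TZVP in the gas phase (above the separate reactants, each as the data set optimised it on its own). Held against that, the blind forecast of 48.0 kcal/mol for the barrier in electronic energy at B3LYP-D3/TZVP in the gas phase (above the separate reactants, each as the data set optimised it on its own) came out 9.6 kcal/mol too low. How do the two sides compare? The calculation gives a reaction energy of -6.2 kcal/mol in electronic energy at B3LYP-D3/TZVP in the gas phase (between the molecules of the two sides, each as the data set optimised it on its own). For the way back the calculation gives a reverse barrier of 63.8 kcal/mol in electronic energy at B3LYP-D3/TZVP in the gas phase (above the product as the data set optimised it on its own). A second calculation, at the more reliable ωB97M-V/def2-TZVP//B3LYP-D3(BJ)/def2-SVP and with each molecule at its lowest located minimum, gives this step a forward barrier of 66.8 kcal/mol.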